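`COC(=O)[C:9]#[N+:5][S-:1].CC/[CH:3]=[CH:2]/C=O`

You have two bonds to make today, C9-C3 and S1-C2, and here is the reaction as drawn: `COC(=O)[C:9]#[N+:5][S-:1].CC/[CH:3]=[CH:2]/C=O>>CC[C@H:3]1[C:9](C(=O)OC)=[N:5][S:1][C@@H:2]1C=O`. No bond breaks outright. Start on the left. What does the left-hand molecule hold? A chain that runs from the ester group through C9 to N5 and on to S1, with a triple bond C9-N5, a formal plus charge on N5 and a formal minus charge on S1. What about its partner? An alkene whose double bond C3-C2 carries the ethyl group on C3 and the aldehyde group on C2.

Now read the right-hand side. Which atom of the alkene meets which end of the chain? C3, with the ethyl group, is bonded to C9, and C2, with the aldehyde group, is bonded to S1. N5 still links C9 to S1, so a ring closes. The product holds a five-membered ring with nitrogen and sulfur as neighbours. Two other bonds change as drawn: C9-N5 goes from a triple bond to a double bond, and C3-C2 drops to a single bond. The ester group stays on C9 from left to right, and the aldehyde group stays on C2.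

As drawn, from left to right, this step is a 1,3-dipolar cycloaddition of a nitrile sulfide to an alkene.

Let us walk along the path from the left-hand side to the right, asking as we go. A word on the numbers: barriers are counted from the complex of the two partners; unless something else is named they are given in electronic energy, in the gas phase, at B3LYP-D3(BJ)/def2-SVP. Also, bond orders are Wiberg bond orders in the IAO basis and charges are IAO charges.

How many stages does the path have? The path runs in one stage. Where does the transition state lie? In the calculation, the transition state comes at 30% of the stretch of the path in which the bonds change. Judged by how far the bond changes have come, the transition state is early. And how high does it stand? The calculation finds an 8.7 kcal/mol barrier in electronic energy above the complex of the two partners at B3LYP-D3(BJ)/def2-SVP in the gas phase. Right beside it stands an 11.3 kcal/mol barrier in electronic energy above the complex of the two partners at ωB97M-V/def2-TZVP//B3LYP-D3(BJ)/def2-SVP in the gas phase.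

Do the two new bonds change together or one after the other? C9-C3 reaches half of its change at 42% of the stretch of the path in which the bonds change. S1-C2 reaches half of its change at 55% of that stretch.

Now put your eye on C9-C3 and S1-C2, the pair that closes the ring through C9 and C2. 51% into the stretch of the path in which the bonds change, the electronic energy at B3LYP-D3(BJ)/def2-SVP in the gas phase stands at 2.2 kcal/mol above the complex of the two partners; C9-C3 is 1.85 Å long (bond order 0.68), S1-C2 is 2.70 Å long (0.42). Stay with the same two bonds, C9-C3 and S1-C2. 100% into that stretch the energy stands at -28.4 kcal/mol; C9-C3 is 1.54 Å long (bond order 0.97), S1-C2 is 2.06 Å long (0.83).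

The point at 100% of that stretch is not the path's end: its energy stands 6.6 kcal/mol above the minimum at the product end of the path. For this step the calculation gives a reaction energy in electronic energy between the minima at the two ends of the path at B3LYP-D3(BJ)/def2-SVP in the gas phase that comes to -35.0 kcal/mol. For steps of this kind the more reliable ωB97M-V/def2-TZVP puts the reaction energy about 10 kcal/mol lower than B3LYP-D3(BJ)/def2-SVP does, which would make it about -45 kcal/mol for this step.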